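`Brc1ccc([CH2:5][OH:4])cc1.CC(C)[CH:8]=[O:7]>>Brc1ccc([CH:5]=[O:4])cc1.CC(C)[CH2:8][OH:7]`

`Brc1ccc([CH2:5][OH:4])cc1.C[CH:8]=[O:7]>>Brc1ccc([CH:5]=[O:4])cc1.C[CH2:8][OH:7]`

Read from left to right, both reactions drawn here are of one class: each is an uncatalysed transfer of two hydrogens from an alcohol to a carbonyl group.

The two drawings differ at one position, C8: it bears an isopropyl group in the isopropyl member and a methyl group in the methyl member. The alcohol is one molecule in both members, `[OH:4][CH2:5]c1ccc(Br)cc1`: a benzene ring with a bromine atom and, para to it, the carbon C5. C5 carries two hydrogens, one of them H5, and the oxygen O4, which bears H4. The partner is an aldehyde with the carbonyl carbon C8 and the oxygen O7: `CC(C)[CH:8]=[O:7]` in the isopropyl member and `C[CH:8]=[O:7]` in the methyl member. In both members, H5-C8 and H4-O7 form, while H5-C5 and O4-H4 break. C5-O4 rises to a double bond and C8-O7 drops to a single bond. The changed group stands directly on an atom that gains a bond. The bromine atom and the ring take part in no drawn bond change. The products are the aldehyde `O=Cc1ccc(Br)cc1` in both members, with the alcohol `CC(C)CO` in the isopropyl member and the alcohol `CCO` in the methyl member.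

Each structure is optimised at B3LYP-D3(BJ)/def2-SVP, and the harmonic frequencies are computed on it at the same level; no lower barrier is named where the two lie within 1.0 kcal/mol; the barriers are told at B3LYP-D3(BJ)/def2-SVP, in the gas phase, all of them; for either member a barrier is the height above the separated molecules; the zero-point-corrected energy is the electronic energy plus the zero-point energy of the harmonic vibrations. The barriers in electronic energy are 16.3 kcal/mol for the isopropyl member and 17.4 kcal/mol for the methyl member; the isopropyl member's is the lower by 1.1 kcal/mol. The isopropyl member's barrier stands at 13.4 kcal/mol and the methyl member's at 14.9 kcal/mol in the zero-point-corrected energy: the two lie 1.5 kcal/mol apart, and the isopropyl member has the lower barrier. The change from electronic energy to the zero-point-corrected energy moves the isopropyl member's barrier by -2.9 kcal/mol and the methyl member's by -2.5 kcal/mol; with its sign, as the methyl member's barrier less the isopropyl member's, the gap reads +1.1 kcal/mol and then +1.5 kcal/mol: a move of 0.4 kcal/mol. With 250 pairs of 226 reactions of this class counted, barriers move by 2.5 kcal/mol in the median, gaps by 0.2 kcal/mol, each taken without its sign; in eight of ten pairs the gap moves by 0.3 kcal/mol at most; counted over the 136 pairs whose gap is called in electronic energy: the same order in the zero-point-corrected energy in 118, the other order in none, too close to call in 18; this pair is one of those counted. With a further pair of the class in view, carry the gap over from electronic energy to the zero-point-corrected energy unchanged and allow 0.3 kcal/mol, which covers eight cases of ten; against a gap's 0.2 kcal/mol, a barrier's own median move is 2.5 kcal/mol: twice as much or more; what is counted is how the change of the kind of energy carries through a pair, not the error of the harmonic treatment. The gap of this pair moves by 0.4 kcal/mol, which lies beyond the 0.3 kcal/mol of eight in ten; the order of the two holds, with the isopropyl member the lower in electronic energy as in the zero-point-corrected energy.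

How often such an estimate holds was counted on some computed cases of the class; for further cases it may hold less often.

On the same geometries the more reliable ωB97M-V/def2-TZVP gives electronic barriers of 25.4 kcal/mol for the isopropyl member and 26.7 kcal/mol for the methyl member.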